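How does `CC(=O)C=[N+]=[N-]` add to `C#CCOC(C)C`, and which new bond forms first?

Let us start at the reactant end of the path, with the two partners as drawn. The whole step, with labels on the reacting atoms, is `CC(=O)[CH:3]=[N+:2]=[N-:4].CC(C)OC[C:7]#[CH:9]>>CC(=O)[C@@H:3]1[N:2]=[N:4][CH:9]=[C:7]1COC(C)C`.

As drawn, from left to right, this step is a 1,3-dipolar cycloaddition of a diazo compound to an alkyne.

Take the diazo compound to begin with. C3 carries one hydrogen and a carbonyl group, and a double bond joins it to N2. N2 carries the positive formal charge, and a second double bond joins it to N4, the terminal nitrogen, which carries the negative formal charge. The chain C3, N2, N4 is three atoms long, and its two ends are the atoms that react.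

Now the alkyne. A triple bond joins C7 and C9. C9 is the terminal carbon and carries a hydrogen. C7 carries a methylene group, and through it the ether oxygen with its isopropyl group.

Now read the product as drawn. C3 is bonded to C7 and N4 is bonded to C9, so a ring of five atoms closes: C3, N2, N4, C9, C7. Those are the two bonds that form, C3-C7 and N4-C9. C3-N2 drops to a single bond. C7-C9 stands as a double bond in the ring. C3 keeps its hydrogen and its carbonyl group, and the formal charges on N2 and N4 are gone.

The drawing leaves open how high the way over is and in what order the bonds change, so we walk along the path and ask. To follow the energy we need a convention: unless something else is named, an energy here is an electronic energy at B3LYP-D3(BJ)/def2-SVP in the gas phase and a barrier is counted from the complex of the two partners. For the bonds, by bond order is meant the Wiberg bond order in the IAO basis.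

Look at the pairs C3 and C7, N4 and C9. The point at 4% of the stretch of the path in which the bonds change has an electronic energy at B3LYP-D3(BJ)/def2-SVP in the gas phase of 12.4 kcal/mol above the complex of the two partners, with 2.62 Å for C3-C7 (bond order 0.06), 2.50 Å for N4-C9 (0.07).

Where on the path does the transition state lie? The transition state comes at 35% of the stretch of the path in which the bonds change. How high is that point? The climb comes out as a barrier of 20.8 kcal/mol in electronic energy above the complex of the two partners at B3LYP-D3(BJ)/def2-SVP in the gas phase. Beside it stands a barrier of 23.4 kcal/mol in electronic energy above the complex of the two partners at ωB97M-V/def2-TZVP//B3LYP-D3(BJ)/def2-SVP in the gas phase.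

How far have the two forming bonds come at the transition state? At the transition state the two forming bonds stand, on average, at 29% of their change in bond order; under 40% counts as early and over 60% as late, so it is early; the per cent of the stretch measures something else, the place on the way.

And now your question on the order: do C3-C7 and N4-C9 change together or one after the other? Along the path C3-C7 and N4-C9 change together. Along the path the bonds change in one stage. In the transition state the calculation finds the s-trans form: the oxygen of the carbonyl group on C3 lies on the side of its bond to C3 away from the double bond C3-N2.

Now keep your eye on the new bonds C3-C7 and N4-C9. The point at 98% of the stretch of the path in which the bonds change has an electronic energy at B3LYP-D3(BJ)/def2-SVP in the gas phase of 31.0 kcal/mol below the complex of the two partners, with 1.57 Å for C3-C7 (bond order 0.96), 1.53 Å for N4-C9 (1.04).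

The path goes on beyond the point at 98% of that stretch: the energy there is still 9.9 kcal/mol above the minimum at the product end of the path. The calculation gives a reaction energy that comes to -40.9 kcal/mol in electronic energy between the minima at the two ends of the path at B3LYP-D3(BJ)/def2-SVP in the gas phase.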